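The forecaster had a drawing and a list of the bonds that change, and it had no energy, length or charge from any calculation. Here is the step as drawn: `[H]/N=[C:7](/N/C(=N/[H])[C:5](O)=[O:4])[O:8]C>>[H]/N=[C:7]1/N/C(=N/[H])[C:5](O)([O:8]C)[O:4]1`. On the left, C7 carries O8 with its methyl group, and the acid carbon C5 carries a hydroxyl group and a double bond to O4. Two bonds form, C5-O8 and C7-O4, while C7-O8 breaks and C5-O4 drops to a single bond. The methoxy group thus moves from C7 to C5. The ring of the product has five atoms: C7, a nitrogen, a further carbon, C5 and O4.

The forecaster pictured O8 bridging C7 and C5 in a tight array of four atoms. It reasoned that the lone pairs of that oxygen could not serve both carbons well at once. The forecaster thought that two nitrogens on C7 would make it a poor acceptor for O4. It judged that the new tetrahedral C5 would be less stable than the open acid, so the product should lie uphill. The forecaster concluded that the transition state should resemble that product and be late. The forecaster expected the ring to be largely closed there, with C7-O4 short and C7-O8 stretched. The barrier should then be of the height expected for concerted rearrangements of several bonds through a bridged arrangement.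

Now the height of the step. Unless something else is named, an energy here is an electronic energy at M06-2X/def2-TZVP on geometries from B3LYP-D3(BJ)/def2-SVP in the gas phase, and a barrier is counted from the minimum at the reactant end of the path. The calculation gives this step a 64.4 kcal/mol barrier in electronic energy above the minimum at the reactant end of the path at M06-2X/def2-TZVP//B3LYP-D3(BJ)/def2-SVP in the gas phase. The blind forecast of 48.0 kcal/mol for the barrier in electronic energy above the minimum at the reactant end of the path at M06-2X/def2-TZVP//B3LYP-D3(BJ)/def2-SVP in the gas phase was 16.4 kcal/mol too low. The same path carries a reaction energy in electronic energy between the minima at the two ends of the path at M06-2X/def2-TZVP//B3LYP-D3(BJ)/def2-SVP in the gas phase that comes to -5.5 kcal/mol. At this level and between these minima, the forecaster's guess that the product would lie uphill does not hold.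

Next, the geometry of the saddle point, which has a single imaginary frequency of 519i cm-1. Take the ring closure at C7. C7-O4 at 2.09 Å at the transition state, and the path ends with C7-O4 at 1.37 Å at the product end of the path. The blind forecast of 1.80 Å for C7-O4 at the transition state was 0.29 Å too short.

On the breaking side, the path starts with C7-O8 at 1.36 Å at the reactant end of the path and reaches C7-O8 at 1.96 Å at the transition state. The forecast of 1.95 Å for C7-O8 was 0.01 Å too short, which counts as a hit. At the other carbon, the optimised structure has C5-O8 at 1.65 Å, and the path ends with C5-O8 at 1.39 Å at the product end of the path.

What remains is how far each bond has travelled. As a measure of that, the bond orders are of Wiberg's kind, in the IAO basis and the charges are IAO charges, at B3LYP-D3(BJ)/def2-SVP. The saddle point has a bond order of 0.57 for C5-O8 at the transition state, a bond order of 0.26 for C7-O4 and a bond order of 0.32 for C7-O8. The carbonyl bond of the acid carries a bond order of 1.30 for C5-O4. On its oxygen, the step goes from a charge of -0.41 e on O4 at the reactant end of the path to a charge of -0.56 e on O4 at the transition state. C5-O8 has covered 59% of the way to its product bond order, and C7-O4 has covered 25% of the way to its product bond order. C7-O8 has covered 68% of the way to its product bond order. Along the path C7-O4 lags behind C7-O8. The path runs in one stage. The three forming and breaking bonds have made 51% of their change in bond order on average at the transition state, and the structure has a synchronicity of 0.75 at the transition state. The blind forecast that the transition state would be late does not hold: the saddle point is central.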